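You are looking at four ring systems strung along one molecule: `c12sc(nc1ccc(c2)-c1cnc(C)c(c1)NC(=O)[O:4][C@H:1]1[CH2:6][O:2][CH2:5][CH2:7][CH2:3]1)NC(C1CC1)=O`. Begin with the cyclopropane ring, whose carbonyl group forms an amide, and the amide nitrogen sits on the thiazole carbon between sulfur and nitrogen in a benzothiazole. The benzene half of that benzothiazole joins a pyridine ring by a single bond. The pyridine carries a methyl group beside its ring nitrogen, and beside that methyl group sits the nitrogen of a carbamate. The carbamate oxygen, O4, leads to C1 of a tetrahydropyran ring. No bond forms or breaks: this is a tetrahydropyran ring passing out of its chair. Walk around this ring with me: C1 bonds to C6, C6 to the ring oxygen O2, O2 to C5, C5 to C7, C7 to C3, and C3 back to C1. Those six atoms form the moving part, and O4 on C1 carries the entire aromatic arm along with it. Behind the structures and energies stands a neural network potential, OrbMol v2. The drawing gives you the connections and leaves the shape open, and you can put your questions to it one at a time. Where does the substituent on C1 point? O4 on C1 is equatorial in the starting chair. What shape does the ring have at each end of the motion? The ring begins as a chair and ends as a twist-boat. How puckered is the ring along the way? The total pucker of the ring reads 0.57 Å at the top, against 0.57 Å in the chair and 0.78 Å in the twist-boat. The potential was fitted to ωB97M-V/def2-TZVPD. Now turn to the energies, the last thing the drawing leaves open. Counting starts at the starting form, in gas-phase electronic energy. What must the ring pay to leave the chair? The path from the chair to the top carries a 9.8 kcal/mol barrier. A single starting conformer stands behind the barrier. Where does the motion finish? The end lies 4.1 kcal/mol above the start. The twist-boat faces a barrier of 5.7 kcal/mol for the way back. The opposite chair lies beyond this step and was not computed.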